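`C[C:7]1=[C:1](C=O)[CH2:3][C:8](=O)[O:9][CH2:6]1`

A formyl group sits on C1 and a methyl group on C7, the two ends of the ring double bond in `C[C:7]1=[C:1](C=O)[CH2:3][C:8](=O)[O:9][CH2:6]1`. The ring of this reactant is six-membered. Next to C1 stands the methylene carbon C3, which is joined to the carbonyl carbon C8. Next to C7 stands the methylene carbon C6, which is joined to the ring oxygen O9, and O9 closes the ring at C8. The step is drawn as `C[C:7]1=[C:1](C=O)[CH2:3][C:8](=O)[O:9][CH2:6]1>>C[C:7]([C:1](C=O)=[CH2:3])=[CH2:6].O=[C:8]=[O:9]`. Two bonds break, C3-C8 and C6-O9. In the drawn products, C3-C1 and C7-C6 rise to double bonds, O9-C8 rises to a double bond, and C1-C7 drops to a single bond. Carbon dioxide leaves as `O=C=O`, and the diene `C=C(C)C(=C)C=O` remains. The step drawn here, read from left to right, is a retro-hetero-Diels-Alder loss of carbon dioxide from a 3,6-dihydro-2-pyranone to a diene.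

How high is the barrier of this step? One saddle point can be quoted as several numbers, so which kind of energy is meant, and where does the count start? Energies are given in electronic energy at ωB97M-V/def2-TZVP//B3LYP-D3(BJ)/def2-SVP in the gas phase, unless something else is named, and a barrier is counted from the reactant at its lowest located minimum. On that convention, the step faces a barrier of 51.0 kcal/mol in electronic energy above the reactant at its lowest located minimum at ωB97M-V/def2-TZVP//B3LYP-D3(BJ)/def2-SVP in the gas phase.

Zero-point energy is the vibrational energy that a molecule retains even in its ground state. With that term in the count, the step has a barrier of 48.4 kcal/mol in electronic energy with zero-point energy above the reactant at its lowest located minimum at ωB97M-V/def2-TZVP//B3LYP-D3(BJ)/def2-SVP in the gas phase. As a shift, going from electronic energy to electronic energy with zero-point energy at B3LYP-D3(BJ)/def2-SVP in the gas phase lowers the barrier, counted from the reactant at its lowest located minimum, by 2.6 kcal/mol. Enthalpy is the next kind of energy, and here the step has a barrier of 48.5 kcal/mol in enthalpy above the reactant at its lowest located minimum at ωB97M-V/def2-TZVP//B3LYP-D3(BJ)/def2-SVP in the gas phase. For free energy, the calculation finds a barrier of 48.6 kcal/mol in free energy (harmonic, 1 atm) above the reactant at its lowest located minimum at ωB97M-V/def2-TZVP//B3LYP-D3(BJ)/def2-SVP in the gas phase. Expressed as a shift, going from electronic energy to free energy (harmonic, 1 atm) at B3LYP-D3(BJ)/def2-SVP in the gas phase lowers the barrier, counted from the reactant at its lowest located minimum, by 2.4 kcal/mol. Treating the low modes after Grimme gives a barrier of 48.5 kcal/mol in free energy (low modes after Grimme, 1 atm) above the reactant at its lowest located minimum at ωB97M-V/def2-TZVP//B3LYP-D3(BJ)/def2-SVP in the gas phase. The standard state comes next. In the harmonic treatment, the step has a barrier of 48.6 kcal/mol in free energy (harmonic, 1 M) above the reactant at its lowest located minimum at ωB97M-V/def2-TZVP//B3LYP-D3(BJ)/def2-SVP in the gas phase. With the low modes after Grimme, it has a barrier of 48.5 kcal/mol in free energy (low modes after Grimme, 1 M) above the reactant at its lowest located minimum at ωB97M-V/def2-TZVP//B3LYP-D3(BJ)/def2-SVP in the gas phase.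

The starting point of the count is a separate matter. With a second zero, the step has a barrier of 49.3 kcal/mol in electronic energy above the minimum at the reactant end of the path at ωB97M-V/def2-TZVP//B3LYP-D3(BJ)/def2-SVP in the gas phase.

Where does the step lead? The path ends with a reaction energy of 0.1 kcal/mol in electronic energy between the minima at the two ends of the path at ωB97M-V/def2-TZVP//B3LYP-D3(BJ)/def2-SVP in the gas phase. The calculation also has a reaction energy of 1.0 kcal/mol in electronic energy between the minima at the two ends of the path at B3LYP-D3(BJ)/def2-SVP in the gas phase.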